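The forecaster could see the drawn structures, the list of bonds that change, and the method that was to be applied; it could see no length, no bond order and no energy of the saddle point. The reactants are `C=[C:3]=[CH2:7]` and `NC(=O)[CH:8]=[CH2:2]`, the products `NC(=O)[C:8]#[CH:2]` and `C=[CH:3][CH3:7]`. In the amide-bearing reactant, H2 is bonded to C2 and H8 to C8, and C2 and C8 are joined by a double bond. In the other reactant, C3 is the middle carbon of three and C7 a methylene end. Between the two pictures H2-C2 breaks and H8-C8 breaks, while C7-H2 forms and C3-H8 forms. The drawn structures also show that C8-C2 rises to a triple bond and that C7-C3 drops to a single bond. The reacting atoms C2, H2, C7, C3, H8 and C8 form a ring of six atoms at the transition state.

The forecaster reasoned that turning a double bond into a triple bond should cost energy. It reasoned that saturating one of the cumulated double bonds should repay much of that cost, so the two sides would lie near each other in energy. The forecaster thought the amide group on C8 might help somewhat. It expected the middle carbon C3 to accept a hydrogen atom readily. The forecaster argued that two strong bonds between vinylic carbon and hydrogen would have to be stretched within a demanding ring, and it concluded that the barrier should be high. The forecaster inferred from the expected balance of the two sides that both hydrogen atoms would sit roughly between their old and new carbons, so the transition state should be central. For C7-H2 it expected a forming bond that is still long. For H8-C8 it expected a stretched bond that would be somewhat the shorter of the two, because the forecaster thought the breaking on the amide side would be a little less advanced.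

The RGD1 data set reports no path followed from this saddle point at a DFT level; it assigned the saddle point to this reaction with a trained classifier. The saddle point and the energies are the set's: electronic energies at B3LYP-D3/TZVP in the gas phase, each side as the set optimised it, each molecule on its own. Ours, at B3LYP-D3(BJ)/def2-SVP on the set's geometries, are the bond orders (Wiberg, IAO basis) and the IAO charges.

The geometry of the ring comes before the energies, one hydrogen atom at a time. For H2 and its new partner, the optimised saddle point has C7-H2 at 1.42 Å at the transition state; the forecast of 1.45 Å for C7-H2 was 0.03 Å too long, which counts as a hit. The same hydrogen keeps H2-C2 at 1.32 Å to its old carbon. For this pair of bonds, at the transition state, H2-C2 and C7-H2 are about equally far along.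

The other hydrogen is H8. On the side of the amide-bearing carbon the structure shows H8-C8 at 1.43 Å at the transition state. Regarding this breaking bond, the forecast of 1.40 Å for H8-C8 was 0.03 Å too short, which counts as a hit. Toward the middle carbon, the calculation finds C3-H8 at 1.28 Å, and H8-C8 and C3-H8 are about equally far along at the transition state.

Bond orders describe the same picture in another measure. For the two forming bonds, the bond order of C3-H8 at the transition state, 0.53, is larger than that of C7-H2, 0.44. For the two breaking bonds, the bond order of H8-C8 at the transition state, 0.39, is smaller than that of H2-C2, 0.51. The forecaster's guess that the breaking on the amide side would be a little less advanced does not hold. The two carbon-carbon bonds of the ring appear as C8-C2 with a bond order of 2.26 at the transition state and C7-C3 with a bond order of 1.32.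

The position of the saddle point between the two sides is read from the shares of change: on average the four forming and breaking bonds stand at 52% of their change in bond order. The blind forecast that the transition state would be central holds: the transition state is central.

The energies remain. The balance of the two sides is a reaction energy that comes to 7.9 kcal/mol. At this level the reaction is more uphill than the near balance that the forecaster expected. For the back reaction the data set has a reverse barrier of 49.7 kcal/mol above the separate products. In the forward direction the computed result is a barrier above the separate reactants that comes to 57.7 kcal/mol; the blind forecast of 52.0 kcal/mol for the barrier was 5.7 kcal/mol too low.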